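The 3-furyl member: `c1cc([C+]([CH:7]=[CH2:6])[CH:4]=[CH2:8])co1>>c1cc(C2=[CH:4][CH2:8][CH2:6][CH+:7]2)co1`
The 4-chlorophenyl member: `Clc1ccc([C+]([CH:7]=[CH2:6])[CH:4]=[CH2:8])cc1>>Clc1ccc(C2=[CH:4][CH2:8][CH2:6][CH+:7]2)cc1`

As drawn, from left to right, either reaction is a 4 pi electrocyclic ring closure of a pentadienyl cation.

The single change between the two: the 3-furyl member carries a 3-furyl group where the 4-chlorophenyl member carries a 4-chlorophenyl group, and the rest of the drawing is the same. Either group hangs on the unlabelled central carbon, which bears the formal positive charge in the reactant. That carbon also holds two vinyl arms. One arm runs from C7 to its methylene end C6, the other from C4 to its methylene end C8, and each arm is a carbon-carbon double bond. The new bond is C6-C8, joining the two methylene ends. No bond breaks. C6-C7 drops to a single bond, and C4-C8 drops to a single bond. In the product the central carbon is double-bonded to C4, and the formal positive charge stands on C7. The changed group therefore sits next to C4 and C7, on a carbon bonded to both, and two bonds away from C6 and from C8. No bond inside either group changes as drawn. Each product is a cyclopentenyl cation, a five-membered carbon ring with the group still attached. The ring runs from the central carbon through C4, C8, C6 and C7.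

No lower barrier is named where the two lie within 1.0 kcal/mol; the zero of both barriers is the reactant at its lowest located minimum; every barrier below is an electronic energy in the gas phase; the geometries come from B3LYP-D3(BJ)/def2-SVP for both levels. At M06-2X/def2-TZVP, the 3-furyl member has a barrier of 15.2 kcal/mol and the 4-chlorophenyl member one of 13.2 kcal/mol, a gap of 2.0 kcal/mol with the 4-chlorophenyl member as the lower. The 3-furyl member comes to a barrier of 14.3 kcal/mol at ωB97M-V/def2-TZVP, the 4-chlorophenyl member to one of 12.1 kcal/mol; between the two lies a gap of 2.2 kcal/mol, the 4-chlorophenyl member being the lower. Set against M06-2X/def2-TZVP, ωB97M-V/def2-TZVP moves the 3-furyl member's barrier by -0.9 kcal/mol and the 4-chlorophenyl member's by -1.1 kcal/mol; taken as the 4-chlorophenyl member's barrier less the 3-furyl member's, the gap is -2.0 kcal/mol at M06-2X/def2-TZVP and -2.2 kcal/mol at ωB97M-V/def2-TZVP, a move of 0.2 kcal/mol. Over 44 counted pairs, made of 31 reactions of this class, a barrier's move has a median size of 0.9 kcal/mol, a gap's move one of 0.2 kcal/mol, and eight of ten gaps move by no more than 0.4 kcal/mol; where the gap is called at M06-2X/def2-TZVP, in 39 pairs, the order holds at ωB97M-V/def2-TZVP in 37, turns in none and is too close to call in 2; this pair is one of those counted. As for a further pair of this class, the gap at ωB97M-V/def2-TZVP is estimated as the gap at M06-2X/def2-TZVP, plus or minus 0.4 kcal/mol in eight cases of ten; a single barrier is another matter: its median move, 0.9 kcal/mol, is at least twice the gap's, 0.2 kcal/mol; how true either level is lies outside these numbers. This pair's own move of the gap, 0.2 kcal/mol, lies within the 0.4 kcal/mol that covers eight cases of ten; the 4-chlorophenyl member has the lower barrier at M06-2X/def2-TZVP and at ωB97M-V/def2-TZVP alike: the order holds.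

How often such an estimate holds was counted on some computed cases of the class; for further cases it may hold less often.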